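You start from the reaction as drawn, with the reacting atoms labelled: `CC(C)Cc1ccc(-[c:9]2[n:6][n:5][n:8](C)[n:1]2)o1>>CC(C)Cc1ccc([C:9]#[N+:1][N-:8]C)o1.[N:6]#[N:5]`. Which groups sit on those atoms? C9 carries a furan ring, bonded through a furan carbon next to the ring oxygen, and N8 carries a methyl group. The furan's other carbon next to oxygen has an isobutyl group. As drawn, from left to right, this step is a loss of dinitrogen from a 2-substituted tetrazole to a nitrile imine. What is the reactant, then? You have one molecule, `CC(C)Cc1ccc(-[c:9]2[n:6][n:5][n:8](C)[n:1]2)o1`, in which the furan is joined by a single bond to the tetrazole. That tetrazole is a five-membered ring of one carbon and four nitrogens. Walk round it once from C9 and you pass N6, N5, N8 and N1, and N1 closes the ring back to C9. The reactant as drawn has no formal charge on any atom. And the product side? There you have two molecules. One is `[N:6]#[N:5]`, the dinitrogen, built from N5 and N6. The other is `C[N-:8][N+:1]#[C:9]c1ccc(CC(C)C)o1`, the nitrile imine, an open chain of C9, N1 and N8 with a formal positive charge on N1 and a formal negative charge on N8. Which bonds are gone? C9-N6 breaks, and N8-N5 breaks; those two cuts open the ring and separate the N5 and N6 pair from the rest. Which bonds are new? No pair of atoms is bonded on the product side that was unbonded in the reactant. What you see instead is a triple bond in N5-N6 and a triple bond in C9-N1, each of them a ring bond of the tetrazole in the reactant. Both reaction energies are differences between the separate, relaxed molecules of the two sides, product side less reactant side; everything here is at B3LYP-D3(BJ)/def2-SVP in the gas phase, the geometries and harmonic frequencies too; in this class one molecule becomes two; each species counts as an ideal gas at 1 atm, 298.15 K. For this step the calculation gives a reaction energy of 24.4 kcal/mol in electronic energy and of 7.7 kcal/mol in free energy: its correction is -16.7 kcal/mol. By itself the entropy term is -13.3 kcal/mol: each of the two products has translation and rotation of its own, where the one reactant had a single share; zero-point energy and thermal enthalpy make up the other -3.4 kcal/mol of the correction. Whatever the class, over 8,144 computed steps in which one molecule becomes two, the largest with 24 non-hydrogen atoms, the middle one of the corrections is -15.1 kcal/mol; four in five stay between -17.1 kcal/mol and -13.3 kcal/mol; a step of an unknown class can go by this: take 15.1 kcal/mol off its electronic reaction energy, give or take 2.0 kcal/mol. That margin comes from the steps counted, most of which lose a small molecule, and does not hold for every class: many steps that split a molecule take off about 18 kcal/mol. Among 274 counted steps of this class the median correction is -16.5 kcal/mol; -17.2 kcal/mol to -15.7 kcal/mol holds four in five; the step told here stands inside that range. For a further step of the class: take 16.5 kcal/mol off its electronic reaction energy to obtain the one in free energy; margin 0.8 kcal/mol (how far that range reaches from its median); the margins told here describe the correction's spread, not the reaction energy's accuracy. On this step the coarser rule gives 9.3 kcal/mol against 7.7 kcal/mol computed: 1.6 kcal/mol apart, inside the coarser rule's margin of 2.0 kcal/mol. The class's rule yields 24.4 kcal/mol less 16.5 kcal/mol, that is 7.9 kcal/mol, and leaves 0.2 kcal/mol to the computed 7.7 kcal/mol: inside the class's margin of 0.8 kcal/mol; the nearer estimate is the class's.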